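The problem concerns the fragmentation `C=[C:5](C)[C:7](N)(N)/[CH:1]=[CH:9]\[CH3:2]>>N[C:7](N)=[CH:1][CH:9]=[CH2:2].C=[CH:5]C`, in which the reactant `C=C(C)C(N)(N)/C=C\C` gives the two products `C=CC=C(N)N` and `C=CC`. How high is the barrier, and how do the two bonds to the migrating hydrogen compare at the transition state? On the convention: what follows is electronic energy at B3LYP-D3/TZVP in the gas phase wherever nothing else is named, with each barrier counted from the reactant as the data set optimised it on its own. The RGD1 data set reports no path followed from this saddle point at a DFT level; it assigned the saddle point to this reaction with a trained classifier; the energies, at B3LYP-D3/TZVP, are the set's own, and the bond orders and charges are ours, at B3LYP-D3(BJ)/def2-SVP on the set's geometries.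

The solution begins with the drawn structures. In the reactant, C7 bears two amino groups, the isopropenyl carbon C5 and the alkene carbon C1. C1 is doubly bonded to C9, and C9 carries the methyl carbon C2, one of whose hydrogens is H2. In the products the former H2 stands on C5. The bond C5-H2 forms, whereas C2-H2 breaks and C7-C5 breaks. Among the remaining ring bonds, C2-C9 rises to a double bond, C1-C9 drops to a single bond and C7-C1 rises to a double bond. The six atoms H2, C2, C9, C1, C7 and C5 make up the ring of the transition state. The questions to answer are what the fragmentation costs, how long the two breaking bonds are at the saddle point, and how evenly the three forming and breaking bonds share the change.

The forecaster reasoned that hydrocarbon fragmentations of this kind have high barriers because a strong carbon-carbon single bond must break. It thought that the departing C5 takes electron density with it and that C7 becomes partly cationic. The lone pairs of the two nitrogen atoms were expected to stabilise that centre and to conjugate with the new diene, so the barrier should come out appreciably reduced. For the same reason the forecaster expected the carbon-carbon cleavage to run ahead of the hydrogen transfer. The breaking carbon-carbon bond should then be long, and the hydrogen should sit roughly between its two carbon atoms.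

For the cost of the step, the calculation gives a 55.8 kcal/mol barrier in electronic energy at B3LYP-D3/TZVP in the gas phase (above the reactant as the data set optimised it on its own). On the barrier: the blind forecast of 36.0 kcal/mol for the barrier in electronic energy at B3LYP-D3/TZVP in the gas phase (above the reactant as the data set optimised it on its own) lies 19.8 kcal/mol under the calculated value. The balance of the two sides comes out as a reaction energy of 7.2 kcal/mol in electronic energy at B3LYP-D3/TZVP in the gas phase (between the molecules of the two sides, each as the data set optimised it on its own). The back reaction of the two products then faces a reverse barrier of 48.6 kcal/mol in electronic energy at B3LYP-D3/TZVP in the gas phase (above the separate products, each as the data set optimised it on its own).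

For the geometry, the calculated saddle point shows lengths of 1.48 Å for C5-H2 and 1.29 Å for C2-H2 and 2.37 Å for C7-C5 at the transition state. On the breaking bond to hydrogen: the forecast of 1.38 Å for C2-H2 is 0.09 Å longer than the calculated value and counts as a hit. On the breaking carbon-carbon bond: the forecast of 2.20 Å for C7-C5 is 0.17 Å shorter than the calculated value.

The share of each bond needs a definition: by bond order is meant the Wiberg bond order in the IAO basis, by charge the IAO charge, at B3LYP-D3(BJ)/def2-SVP on the data set's geometries. On the hydrogen transfer: C5-H2 has made 39% of its change in bond order at the transition state, and C2-H2 has made 41% of its change in bond order. On the cleavage at C7: C7-C5 has made 68% of its change in bond order. Set against the hydrogen transfer, at the transition state, C7-C5 is further along than C5-H2. The charges at the two carbon atoms that part are given as C7 with a charge of 0.27 e at the transition state and C5 with a charge of -0.14 e. Over the whole set, the three forming and breaking bonds have made 49% of their change in bond order on average, and this is a central transition state.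

In short: a barrier of 55.8 kcal/mol in electronic energy at B3LYP-D3/TZVP in the gas phase (above the reactant as the data set optimised it on its own); C2-H2 and C5-H2 equally far along at the transition state.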